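`Br[C:3]#[N+:1][O-:8].O=C1CC[CH:6]=[C:7]1Br`

Two bonds have to be made in this reaction, C3-C7 and O8-C6, and no bond is drawn as breaking. C7-C6, a double bond in the ring ketone, drops to a single bond. C3-N1 is drawn as a triple bond in the one partner and as a double bond in the product. All four members share that partner, `[O-:8][N+:1]#[C:3]Br`, in which C3 carries bromine and is bonded to N1, and N1 in turn carries O8. The bromo member can stand for the family: `Br[C:3]#[N+:1][O-:8].O=C1CC[CH:6]=[C:7]1Br>>O=C1CC[C@H:6]2[O:8][N:1]=[C:3](Br)[C@@:7]12Br`. At the transition state the reacting atoms C3, N1, O8, C6 and C7 form a ring of five atoms. In every product C3 keeps its bromine, and the new ring shares C7-C6 with the carbocycle. The ketone carbonyl group is drawn unchanged on both sides.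

What varies is the group on C7, the ring carbon bonded directly to the carbonyl carbon of the ketone. C6, the other alkene carbon, bears a hydrogen and is bonded to a ring methylene in every member. The varied partners are `O=C1CC[CH:6]=[C:7]1Br` in the bromo member, `CO[C:7]1=[CH:6]CCC1=O` in the methoxy member, `C[C:7]1=[CH:6]CCC1=O` in the methyl member and `COC(=O)[C:7]1=[CH:6]CCC1=O` in the methoxycarbonyl member. Sorted by the atom that binds to C7, they fall into three groups: bromine in the bromo member, oxygen in the methoxy member, and carbon in the methyl and methoxycarbonyl members. The methoxycarbonyl member alone brings a second carbonyl group, whose carbon is bonded directly to C7. The varied group therefore sits on a reacting atom, the one that receives C3.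

Three questions stand open. How high is each barrier? How far has the reaction come at the saddle point? Which charge on the reacting atoms changes from member to member along with the barrier?

In what follows, energies are given in electronic energy at ωB97M-V/def2-TZVP//B3LYP-D3(BJ)/def2-SVP in the gas phase, unless something else is named, and a barrier is counted from the separated molecules. The four members line up, in rising order of the barrier in electronic energy above the separated molecules at ωB97M-V/def2-TZVP//B3LYP-D3(BJ)/def2-SVP in the gas phase: the methoxycarbonyl member, 7.0 kcal/mol; the bromo member, 9.6 kcal/mol, and the methyl member, 9.9 kcal/mol, about the same; the methoxy member, 12.0 kcal/mol. Those values span a range of 5.0 kcal/mol between the lowest and the highest value of the barrier in electronic energy above the separated molecules at ωB97M-V/def2-TZVP//B3LYP-D3(BJ)/def2-SVP in the gas phase in the series.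

For the state of the bonds and atoms at the saddle point, by bond order is meant the Wiberg bond order in the IAO basis, by charge the IAO charge, at B3LYP-D3(BJ)/def2-SVP. The transition state is early in all four members. In the bromo member the two new bonds can be set side by side: C3-C7 has covered 26% of the way to its product bond order at the transition state of the bromo member, and O8-C6 has covered 28% of the way to its product bond order. O8-C6 and C3-C7 are about equally far along at the transition state of the bromo member. What is the distance across O8-C6 in each member? In rising order of the length of O8-C6 at the transition state: the methoxycarbonyl member, 2.18 Å; the bromo member, 2.22 Å, and the methoxy member, 2.24 Å, about the same; the methyl member, 2.28 Å.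

Then the charges, beginning with the atom that carries the varied group. At that carbon, in rising order of the charge on C7 at the transition state: the bromo member, -0.15 e, and the methoxycarbonyl member, -0.14 e, about the same; the methyl member, -0.05 e; the methoxy member, 0.13 e. Does the charge on C7 go along with the barrier here?

Among the four members, in every pair that differs in both, the lower barrier in electronic energy above the separated molecules at ωB97M-V/def2-TZVP//B3LYP-D3(BJ)/def2-SVP in the gas phase goes with the more negative charge on C7 at the transition state; in one further pair the barrier differs though that charge does not.

The remaining alkene carbon, C6, is the atom that receives O8. In rising order of the charge on C6 at the transition state: the methoxy member, -0.12 e; the methyl member, -0.07 e, and the bromo member, -0.06 e, about the same; the methoxycarbonyl member, -0.02 e. And does the charge on C6 go along with the barrier?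

Among the four members, in every pair that differs in both, the lower barrier in electronic energy above the separated molecules at ωB97M-V/def2-TZVP//B3LYP-D3(BJ)/def2-SVP in the gas phase goes with the less negative charge on C6 at the transition state.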